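`COC/[CH:6]=[CH:1]/[CH:8]=[CH2:4].CO/[CH:5]=[CH:3]/C#N`

Start with the four-carbon chain C6, C1, C8, C4. It ends at C4 in a methylene end, and at C6, which bears a methoxymethyl group. The two-carbon partner has C5, which bears a methoxy group, and C3, which bears a cyano group. The reaction as drawn is `COC/[CH:6]=[CH:1]/[CH:8]=[CH2:4].CO/[CH:5]=[CH:3]/C#N>>COC[C@H:6]1[CH:1]=[CH:8][CH2:4][C@H:3](C#N)[C@H:5]1OC`.

The step drawn here, read from left to right, is a Diels-Alder reaction.

What changes between the two sides? Two bonds form, C4-C3 and C6-C5. The first joins the methylene end to the carbon with the cyano group, and the second joins the carbon with the methoxymethyl group to the carbon with the methoxy group. C8-C1 rises to a double bond, while C4-C8, C1-C6 and C3-C5 each drop to a single bond. The product has a six-membered ring, in which C6, C5 and C3 are neighbours, each with its group.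

Where do the structures come from? The saddle point and the minima on both sides were optimised at B3LYP-D3(BJ)/def2-SVP in gas phase. At that saddle point the reacting atoms form a ring of six atoms, and its shape is exo, with the cyano group as the reference group. Every other level here is a single point on those structures.

How high is the barrier at the level of the optimisation? What follows is electronic energy at B3LYP-D3(BJ)/def2-SVP in the gas phase, with each barrier counted from the separated molecules, wherever nothing else is named. For this saddle point, the calculation gives an 18.4 kcal/mol barrier at B3LYP-D3(BJ)/def2-SVP in the gas phase, in electronic energy, above the separated molecules.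

What does each of the other levels give? They come one at a time, with the two levels of one name side by side. The first single point yields a 29.5 kcal/mol barrier at B3LYP/6-31G(d)//B3LYP-D3(BJ)/def2-SVP in the gas phase, in electronic energy, above the separated molecules. The second returns a 20.1 kcal/mol barrier at M06-2X/6-31G(d)//B3LYP-D3(BJ)/def2-SVP in the gas phase, in electronic energy, above the separated molecules. The third comes to a 21.7 kcal/mol barrier at M06-2X/6-311+G(d,p)//B3LYP-D3(BJ)/def2-SVP in the gas phase, in electronic energy, above the separated molecules. The fourth stands at a 24.7 kcal/mol barrier at ωB97M-V/def2-TZVP//B3LYP-D3(BJ)/def2-SVP in the gas phase, in electronic energy, above the separated molecules.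

Now the two ends of the step: what separates the reactants from the product? The optimisation's own level assigns the step a -38.5 kcal/mol reaction energy at B3LYP-D3(BJ)/def2-SVP in the gas phase, in electronic energy, between the separate, relaxed molecules of the two sides. The first single point has a -28.4 kcal/mol reaction energy at B3LYP/6-31G(d)//B3LYP-D3(BJ)/def2-SVP in the gas phase, in electronic energy, between the separate, relaxed molecules of the two sides. The second has a -44.6 kcal/mol reaction energy at M06-2X/6-31G(d)//B3LYP-D3(BJ)/def2-SVP in the gas phase, in electronic energy, between the separate, relaxed molecules of the two sides. The third has a -40.7 kcal/mol reaction energy at M06-2X/6-311+G(d,p)//B3LYP-D3(BJ)/def2-SVP in the gas phase, in electronic energy, between the separate, relaxed molecules of the two sides. The fourth has a -40.9 kcal/mol reaction energy at ωB97M-V/def2-TZVP//B3LYP-D3(BJ)/def2-SVP in the gas phase, in electronic energy, between the separate, relaxed molecules of the two sides.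

That leaves the barrier once more: how far does each level stand from the level of the optimisation? The order of the levels stays as it was. To begin with, from B3LYP-D3(BJ)/def2-SVP to B3LYP/6-31G(d)//B3LYP-D3(BJ)/def2-SVP the barrier, counted from the separated molecules, rises by 11.1 kcal/mol; both barriers are in electronic energy in the gas phase. For the second single point, from B3LYP-D3(BJ)/def2-SVP to M06-2X/6-31G(d)//B3LYP-D3(BJ)/def2-SVP the barrier, counted from the separated molecules, rises by 1.7 kcal/mol; both barriers are in electronic energy in the gas phase. For the third, from B3LYP-D3(BJ)/def2-SVP to M06-2X/6-311+G(d,p)//B3LYP-D3(BJ)/def2-SVP the barrier, counted from the separated molecules, rises by 3.3 kcal/mol; both barriers are in electronic energy in the gas phase. And for the fourth, from B3LYP-D3(BJ)/def2-SVP to ωB97M-V/def2-TZVP//B3LYP-D3(BJ)/def2-SVP the barrier, counted from the separated molecules, rises by 6.3 kcal/mol; both barriers are in electronic energy in the gas phase.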